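The groups at the reacting atoms can be read straight off the reaction as drawn, `O=C(c1cccc([C:9]#[N+:6][S-:5])c1)C(F)(F)F.Cl[C:8]#[CH:3]>>O=C(c1cccc(-[c:9]2[n:6][s:5][cH:3][c:8]2Cl)c1)C(F)(F)F`. As drawn, from left to right, this step is a 1,3-dipolar cycloaddition of a nitrile sulfide to an alkyne. The nitrile sulfide carries its reacting carbon, C9, directly on a benzene ring, and that ring holds a trifluoroacetyl group at the meta position: a ketone carbonyl whose carbon bears a trifluoromethyl group. C9 is bonded to the benzene ring and triply to N6. N6 carries the formal positive charge and is bonded on to S5, a terminal sulfur with the formal negative charge, and S5 bears nothing further. The partner is a terminal alkyne: C8 bears the chlorine atom, C3 bears the hydrogen atom, and C8-C3 is drawn as a triple bond. Two bonds form. C9-C8 joins the carbon of the nitrile sulfide to the chlorine-bearing alkyne carbon, and S5-C3 joins the sulfur end to the hydrogen-bearing alkyne carbon. The opposite pairing, C9 to C3 and S5 to C8, is not the step drawn. No bond breaks as drawn. C9-N6, triple in the nitrile sulfide, and C8-C3 become ring bonds of the product, and neither is drawn triple there. The product is an isothiazole, with a new five-membered ring closed through the sulfur-nitrogen link that the nitrile sulfide already held. In it C9 bears the benzene ring, C8 the chlorine atom and C3 the hydrogen atom, while N6 and S5 are ring atoms with no formal charge. The geometries come from B3LYP-D3(BJ)/def2-SVP; the barriers, electronic energies in the gas phase, count from the separated molecules. This step's barrier is 7.6 kcal/mol at B3LYP-D3(BJ)/def2-SVP and 10.0 kcal/mol at B3LYP-D3(BJ)/def2-TZVP: it moves by +2.4 kcal/mol. Eight of ten of the 298 steps of its class computed alike show a move between +1.8 kcal/mol and +3.4 kcal/mol, with a median of +2.4 kcal/mol: this step lies inside that span. For a next step of this class computed alike: add the class's median to the barrier at B3LYP-D3(BJ)/def2-SVP and allow for 1.0 kcal/mol: so near the sum came to the barrier at B3LYP-D3(BJ)/def2-TZVP in eight of ten or more of these steps. For this step the sum is 10.0 kcal/mol and the barrier at B3LYP-D3(BJ)/def2-TZVP 10.0 kcal/mol: 0.0 kcal/mol apart, within the allowance.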